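Which bonds have to be made and which have to go in the step `Clc1ccc([C:8]#[N+:2][S-:9])cc1.CC(=O)O[CH:3]=[CH2:1]>>CC(=O)O[C@@H:3]1[C:8](c2ccc(Cl)cc2)=[N:2][S:9][CH2:1]1`?

As drawn, from left to right, this step is a 1,3-dipolar cycloaddition of a nitrile sulfide to an alkene.

Two bonds form, C8-C3 and S9-C1, and each joins an atom of one reactant to an atom of the other. The drawing has no bond that breaks outright, and no atom leaves. C8-N2, drawn triple in the nitrile sulfide, is drawn double in the product. C3-C1, drawn double in the alkene, drops to a single bond.

Now the molecules themselves. The first reactant, `[S-:9][N+:2]#[C:8]c1ccc(Cl)cc1`, has a chain of three atoms, C8, N2 and S9, with a formal positive charge on N2 and a formal negative charge on S9. C8 carries a phenyl ring, and the chlorine stands para to C8 on that ring. The second reactant, `[CH2:1]=[CH:3]OC(C)=O`, is vinyl acetate. C3 and C1 are its two alkene carbons: C3 bears one hydrogen and the oxygen of the acetate group, and C1 is the methylene end.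

The product, `CC(=O)O[C@H:3]1[CH2:1][S:9][N:2]=[C:8]1c1ccc(Cl)cc1`, is a single neutral molecule that holds a five-membered ring. Its ring runs from C3 through C8, N2, S9 and C1 back to C3. The formal charges on N2 and S9 are gone. C3 now bears four different groups, namely hydrogen, the acetate oxygen, C8 and C1, and the drawing gives it one configuration. C1 is now a ring methylene bound to sulfur.

The comparison is of electronic energies in the gas phase; a reaction energy is the difference between the separate, relaxed molecules of the two sides; one set of geometries, optimised at B3LYP-D3(BJ)/def2-SVP, serves both levels. At B3LYP-D3(BJ)/def2-SVP this step's reaction energy is -44.2 kcal/mol; at ωB97M-V/def2-TZVP it is -52.1 kcal/mol; that is a shift of -7.9 kcal/mol. For this class (792 counted steps), the median shift is -7.6 kcal/mol and eight of ten fall between -9.4 kcal/mol and -6.3 kcal/mol; this step, one of those counted, lies inside that span. For a further step in this class, the estimate of the reaction energy at ωB97M-V/def2-TZVP is the value at B3LYP-D3(BJ)/def2-SVP less 7.6 kcal/mol, allowing 1.8 kcal/mol, that span's farthest reach from its median; it is the shift's spread that the margin measures: how near either level comes to the true value is another matter. Worked on this step, -44.2 kcal/mol less 7.6 kcal/mol makes -51.8 kcal/mol, where ωB97M-V/def2-TZVP gives -52.1 kcal/mol; the difference, 0.3 kcal/mol, is inside the margin.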